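The ring of atoms in which the bonds change is the four-membered carbon ring of the reactant in `C[C:8]1(N)[C:1](=O)[CH2:2][CH2:5]1>>C[C:8](N)=[CH2:5].O=[C:1]=[CH2:2]`. In this step, as in every member of its class, two carbon-carbon bonds break and two carbon-carbon single bonds become double bonds; the members are steps that start from one molecule, all from two public data sets and recomputed here. In the steps of one class the same bonds change and the same ones share an atom; the members have at most 10 non-hydrogen atoms. The reactant `C[C:8]1(N)[CH2:5][CH2:2][C:1]1=O` is a cyclobutanone whose four ring carbons run in the order C8, C1, C2, C5 and back to C8. C1 is the carbonyl carbon and bears the oxygen through a double bond. C8 is a quaternary carbon bonded to C1 and C5 in the ring, and it bears a methyl group and an amino group as well. C2 and C5 are methylene carbons bonded to each other, with C2 as the ring neighbour of C1 and C5 as the ring neighbour of C8. The ring bonds C8-C1 and C5-C2 break in the same step, and these two bonds share no atom. The ring opens into two molecules of two ring atoms each. C8-C5 rises to a double bond in the enamine `[CH2:5]=[C:8](C)N`, where C8 bears the methyl and amino groups and C5 is a methylene end. C2-C1 rises to a double bond in ketene, `[CH2:2]=[C:1]=O`, where C1 carries double bonds to both oxygen and C2, and C2 is a methylene end. Measured from the minimum at the reactant end of the path, the two barriers share one level, B3LYP-D3(BJ)/def2-SVP in the gas phase, which also gave geometries and harmonic frequencies; in this class one molecule passes through the saddle point. No vibration is ever at rest; what all of them keep at absolute zero is the zero-point energy, and its change enters the barrier. -2.4 kcal/mol: that is the correction of this step, whose barrier is 50.5 kcal/mol in electronic energy and 48.1 kcal/mol with zero-point energy. Counted over 63 of the class's steps, the correction has a median of -3.1 kcal/mol; the middle four fifths reach from -4.4 kcal/mol to -2.0 kcal/mol; the step told here lies inside that range. On a further step of the class take 3.1 kcal/mol off the electronic barrier and keep a margin of 1.3 kcal/mol: that held in at least four of five counted steps. The rule's answer for this step is 47.4 kcal/mol, the calculated barrier 48.1 kcal/mol; they part by 0.7 kcal/mol: inside the margin.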